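Let us put the reactant on the board, `CC(N)[C:6](C[CH:9]=[O:1])([OH:7])[CH2:8]O`, and read off what sits around the reacting atoms. C6 is a carbon with four different neighbours: the hydroxyl oxygen O7 with its hydrogen H7, the hydroxymethyl carbon C8, the carbon that carries the amino and methyl groups, and a methylene group. That methylene group links C6 to the aldehyde carbon C9, whose doubly bonded oxygen is O1.

Now the product, `CC(N)[C:6](C[CH:9]([OH:1])[CH2:8]O)=[O:7]`. The hydroxymethyl group is found on C9, and the former H7 is found on O1. We go through the bonds one at a time. C8-C6 breaks. C9-C8 forms. O7-H7 breaks, and O1-H7 forms. C6-O7 rises to a double bond, which leaves a ketone at C6. C9-O1 drops to a single bond, which leaves an alcohol at C9. All of this happens in the same step, and at the saddle point the reacting atoms form a ring of six atoms.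

The saddle point and the minima on both sides of it are optimised at B3LYP-D3(BJ)/def2-SVP. Every other level we write down here is a single point on those geometries. Before any energy goes on the board we fix the convention: energies are given in electronic energy at B3LYP-D3(BJ)/def2-SVP in the gas phase, unless something else is named, and a barrier is counted from the minimum at the reactant end of the path.

What we want to know is this. How high is the barrier for moving a carbon group and a hydrogen in one ring? And how far does that number differ when we keep the structures and change the level?

We take the shifts before the barriers, beginning with the level nearest in name to the geometry's own. For that one, going from B3LYP-D3(BJ)/def2-SVP to B3LYP/def2-SVP//B3LYP-D3(BJ)/def2-SVP, in electronic energy in the gas phase, moves the barrier, counted from the minimum at the reactant end of the path, by 0.7 kcal/mol, which counts as about the same.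

Next we change to a level with a different name in both parts, and here going from B3LYP-D3(BJ)/def2-SVP to M06-2X/def2-TZVP//B3LYP-D3(BJ)/def2-SVP, in electronic energy in the gas phase, raises the barrier, counted from the minimum at the reactant end of the path, by 6.7 kcal/mol.

For the remaining level, going from B3LYP-D3(BJ)/def2-SVP to ωB97M-V/def2-TZVP//B3LYP-D3(BJ)/def2-SVP, in electronic energy in the gas phase, raises the barrier, counted from the minimum at the reactant end of the path, by 7.0 kcal/mol.

Now we write the barriers themselves in a row, in the same order of levels: with the saddle point and the minima on both sides kept as optimised at B3LYP-D3(BJ)/def2-SVP, the barrier in electronic energy above the minimum at the reactant end of the path in the gas phase comes to 59.6 kcal/mol at B3LYP-D3(BJ)/def2-SVP, 60.4 kcal/mol at B3LYP/def2-SVP, 66.3 kcal/mol at M06-2X/def2-TZVP and 66.6 kcal/mol at ωB97M-V/def2-TZVP.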